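A cyclopropyl group and an ether chain stand beside the reacting atoms in the reaction `C1CC1/[CH:7]=[CH:3]/COC/[CH:2]=[CH:6]/[CH:4]=[CH2:9]>>C1CC1[C@H:7]1[CH2:9][CH:4]=[CH:6][C@H:2]2COC[C@@H:3]21`. As drawn, from left to right, this step is an intramolecular Diels-Alder reaction. The reactant `[CH2:9]=[CH:4]/[CH:6]=[CH:2]/COC/[CH:3]=[CH:7]/C1CC1` is an open-chain ether: its oxygen atom is flanked by two methylene groups, and each of these leads to an unsaturated carbon unit. One methylene group is attached to C3, which bears one hydrogen and is double-bonded to C7. C7 bears one hydrogen and the cyclopropyl group, so this alkene has one substituent at each of its carbons. The other methylene group is attached to C2, the substituted end of a conjugated diene whose four carbons run C2, C6, C4, C9. In the diene, C2-C6 and C9-C4 are drawn as double bonds, and C4-C6 is drawn as the single bond between them. C6 and C4 each bear one hydrogen, and C9 is an open methylene end. The chain therefore links C3 to C2 through three atoms. The new bond C9-C7 forms between the methylene end of the diene and the carbon with the cyclopropyl group. The new bond C2-C3 forms between the two carbons that carry the ether chain. C7-C3 drops to a single bond. C9-C4 drops to a single bond. C6-C2 drops to a single bond. C4-C6 rises to a double bond. The product `[CH:4]1=[CH:6][C@H:2]2COC[C@@H:3]2[C@@H:7](C2CC2)[CH2:9]1` holds a new six-membered carbocycle, fused along C2-C3 to a new five-membered ring that contains the oxygen atom. C7 still bears the cyclopropyl group, and C2, C3 and C7 are now stereocentres with one hydrogen each. Counted from the reactant at its lowest located minimum: electronic energies, gas phase, geometries from B3LYP-D3(BJ)/def2-SVP throughout. This step's barrier is 24.6 kcal/mol at B3LYP-D3(BJ)/def2-SVP and 27.6 kcal/mol at B3LYP-D3(BJ)/def2-TZVP: it moves by +3.0 kcal/mol. The class's own record, 329 steps computed alike: a median move of +2.9 kcal/mol, eight of ten from +1.6 kcal/mol to +4.2 kcal/mol: this step lies inside that span. Add the class's median to a barrier at B3LYP-D3(BJ)/def2-SVP: in eight of ten or more of these steps the sum lay within 1.3 kcal/mol of the barrier at B3LYP-D3(BJ)/def2-TZVP; on a next step of the class allow for as much. For this step too the sum came within the allowance: 27.5 kcal/mol, 0.1 kcal/mol from its barrier at B3LYP-D3(BJ)/def2-TZVP.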